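Two open chains stand side by side, `[CH2:11]=[CH:7]/[CH:2]=[CH:4]\[CH:9]=[CH:8]/[CH2:1]c1ccc(F)cc1` and `[CH2:11]=[CH:7]/[CH:2]=[CH:4]\[CH:9]=[CH:8]/[CH2:1]C(F)F`. Each has seven chain carbons, three double bonds in a row and a saturated carbon, C1, at one end, which holds H1. At the other end lies C11, a methylene end. In one molecule C1 carries a 4-fluorophenyl group, in the other a difluoromethyl group, and that is the whole difference between them.

The step moves H1 along the chain: `Fc1ccc([CH2:1]/[CH:8]=[CH:9]\[CH:4]=[CH:2]/[CH:7]=[CH2:11])cc1>>Fc1ccc(/[CH:1]=[CH:8]/[CH:9]=[CH:4]\[CH:2]=[CH:7]/[CH3:11])cc1`. H1-C1 breaks and H1-C11 forms. C1-C8 rises to a double bond, C7-C11 drops to a single bond, and the double bonds between them shift one place along the chain. The varied group sits directly on a reacting atom, the carbon that loses H1, and C11 lies at the opposite end of the chain. What does exchanging one group for the other do to the barrier? Does the exchange leave a mark at the transition state, and on which atoms?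

A word on the energies comes before the barrier: energies are given in electronic energy at ωB97M-V/def2-TZVP//B3LYP-D3(BJ)/def2-SVP in the gas phase, unless something else is named, and a barrier is counted from the reactant at its lowest located minimum. In the calculation, going from the 4-fluorophenyl member to the difluoromethyl member raises the barrier in electronic energy above the reactant at its lowest located minimum at ωB97M-V/def2-TZVP//B3LYP-D3(BJ)/def2-SVP in the gas phase by 3.1 kcal/mol, from 25.2 kcal/mol to 28.3 kcal/mol.

What do the two transition states look like, then? For what comes now, the bond orders are of Wiberg's kind, in the IAO basis and the charges are IAO charges, at B3LYP-D3(BJ)/def2-SVP. The varied group stands on C1. The bond to ask about at the outset is H1-C1, and then H1-C11 at the opposite end. How do these two compare in the 4-fluorophenyl member? At the transition state of the 4-fluorophenyl member, H1-C1 and H1-C11 are about equally far along. Now the second chain: H1-C1 and H1-C11 are about equally far along at the transition state of the difluoromethyl member. And where on the path does each saddle point stand? The transition state is central in both members.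

Other measures of the two saddle points can be set next to each other as well. The two members are about the same in the mean share of their change in bond order that the two forming and breaking bonds have made, the charge on H1, the charge on C11 and the synchronicity, all at the transition state.

One atom remains, C1, the carbon that carries the group and gives up H1. What charge sits on it? The charge on C1 at the transition state of the 4-fluorophenyl member, -0.19 e, is more positive than that at the transition state of the difluoromethyl member, -0.23 e.

Where does each step end, with the group now on a carbon of the double bond C1-C8? The reaction energy in electronic energy between the separate, relaxed molecules of the two sides at ωB97M-V/def2-TZVP//B3LYP-D3(BJ)/def2-SVP in the gas phase for the 4-fluorophenyl member, -4.7 kcal/mol, is lower than that for the difluoromethyl member, -0.6 kcal/mol.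

And the barriers at the level used for the geometries, set beside the figures above? The barrier in electronic energy above the reactant at its lowest located minimum at B3LYP-D3(BJ)/def2-SVP in the gas phase for the 4-fluorophenyl member, 18.2 kcal/mol, is lower than that for the difluoromethyl member, 21.8 kcal/mol.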